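`CC[C:6]1=[CH:5][CH:7]=[CH:4]C1.C[N:2]=[O:3]`

Six atoms carry all the change here: C6, C5, C7 and C4 of the diene `CCC1=CC=CC1`, and N2 and O3 of the nitroso compound `CN=O`. At the saddle point these reacting atoms form a ring of six, and its shape is endo. Written out with labels, the step is `CC[C:6]1=[CH:5][CH:7]=[CH:4]C1.C[N:2]=[O:3]>>CC[C@@:6]12C[C@@H:4]([CH:7]=[CH:5]1)[O:3][N:2]2C`.

Reading the drawn structures is simple enough. C6 is the ring carbon that bears the ethyl group, and C4 is the other end of the diene. The bond C6-N2 forms and the bond C4-O3 forms. C6-C5 drops to a single bond, and C7-C4 drops to a single bond as well. C5-C7 rises to a double bond. N2-O3 drops to a single bond. The product `CC[C@:6]12[CH:5]=[CH:7][C@H:4](C1)[O:3][N:2]2C` is a bicycle in which nitrogen, still carrying its methyl group, is bonded to the ethyl-bearing carbon, while oxygen is bonded to C4.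

A chemist who finds a barrier for such a step in a paper wants to know what the number hangs on. The saddle point and the minima on both sides were optimised at one level only, B3LYP-D3(BJ)/def2-SVP; the other levels were applied as single points to those structures. How high is the barrier at the geometry's own level? What happens to it when the level is changed, and by how much?

A word on conventions comes before any energy: the level is B3LYP-D3(BJ)/def2-SVP in the gas phase and the energies are given in electronic energy, unless something else is named; a barrier is counted from the separated molecules.

The shifts come next, starting with the change that keeps the basis set of the geometry. The calculation finds that in electronic energy in the gas phase, the change from B3LYP-D3(BJ)/def2-SVP to B3LYP/def2-SVP//B3LYP-D3(BJ)/def2-SVP raises the barrier, counted from the separated molecules, by 7.4 kcal/mol. For the remaining level, in electronic energy in the gas phase, the change from B3LYP-D3(BJ)/def2-SVP to B3LYP/6-31G(d)//B3LYP-D3(BJ)/def2-SVP raises the barrier, counted from the separated molecules, by 7.8 kcal/mol.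

Now the barriers themselves. The geometry's own level has a barrier in electronic energy above the separated molecules at B3LYP-D3(BJ)/def2-SVP in the gas phase that comes to 2.2 kcal/mol. The single points then yield a barrier in electronic energy above the separated molecules at B3LYP/def2-SVP//B3LYP-D3(BJ)/def2-SVP in the gas phase that comes to 9.5 kcal/mol. The third result is a barrier in electronic energy above the separated molecules at B3LYP/6-31G(d)//B3LYP-D3(BJ)/def2-SVP in the gas phase that comes to 10.0 kcal/mol.

What about the energy of the whole step, from the two separate reactants to the bicycle? Computed for the geometry's own level is a reaction energy in electronic energy between the separate, relaxed molecules of the two sides at B3LYP-D3(BJ)/def2-SVP in the gas phase that comes to -19.1 kcal/mol. Beside it stands a reaction energy in electronic energy between the separate, relaxed molecules of the two sides at B3LYP/def2-SVP//B3LYP-D3(BJ)/def2-SVP in the gas phase that comes to -11.7 kcal/mol. The list closes with a reaction energy in electronic energy between the separate, relaxed molecules of the two sides at B3LYP/6-31G(d)//B3LYP-D3(BJ)/def2-SVP in the gas phase that comes to -12.0 kcal/mol. Outside that comparison, ωB97M-V/def2-TZVP, which benchmarks usually find more accurate, gives this step a barrier of 11.1 kcal/mol and a reaction energy of -19.7 kcal/mol on the same geometries.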